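The reactant `O=CCCC=O` is a chain of four carbons with an aldehyde group at each end. In the labelled form `O=C[CH2:1][CH2:6][CH:4]=[O:5]` the reacting atoms can be picked out. C1 is a methylene carbon that carries H1 and sits next to the spectator aldehyde group. C6 is the neighbouring methylene carbon, and it is joined to the formyl carbon C4, which bears H4 and is doubly bonded to O5. The products are `[CH2:6]=[CH:1]C=O`, `[H][H]` and `[C-:4]#[O+:5]`. Three bonds of the drawing must go and one must come: C1-H1 breaks, C4-H4 breaks, C4-C6 breaks, and H4-H1 forms. C6-C1 rises to a double bond in the enal, next to the aldehyde group that stays, and C4-O5 rises to a triple bond in carbon monoxide. The reacting atoms H1, C1, C6, C4 and H4 make up a ring of five atoms at the transition state.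

What would one expect from these structures alone? The forecaster reasoned that three bonds have to be given up while only the bond between the hydrogens and the new pi bond are on hand as payment at the saddle. It thought that the extra bonding within the diatomic would arrive only afterwards, so the barrier should be that of a gas-phase extrusion from an unactivated neutral molecule. On the sequence, the forecaster argued that the two hydrogens are light and close, so H4-H1 should change before C4-C6. From that ordering it inferred that the path would run in two stages through a single saddle. The forecaster held that making three fragments from one costs energy, so the transition state should be late.

The conventions come next, ahead of the path itself. For the energies, unless something else is named, an energy here is an electronic energy at B3LYP-D3(BJ)/def2-SVP in the gas phase, and a barrier is counted from the minimum at the reactant end of the path. For the bonding, the bond orders are of Wiberg's kind, in the IAO basis and the charges are IAO charges.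

The place to start is the reactant end of the stretch, with the four bonds of the ring and the distance between the two hydrogens in view: at 1% of the stretch of the path in which the bonds change the electronic energy at B3LYP-D3(BJ)/def2-SVP in the gas phase is 19.5 kcal/mol above the minimum at the reactant end of the path, with H4-H1 at 1.68 Å (bond order 0.02), C4-H4 at 1.14 Å (0.88), C1-H1 at 1.13 Å (0.87), C4-C6 at 1.75 Å (0.88).

How do the two bonds to hydrogen behave relative to one another? The calculation finds that along the path C1-H1 and C4-H4 change together. On the sequence, the blind forecast that H4-H1 would change before C4-C6 along the path meets numbers that point both ways: they put C4-C6 ahead at the reactant end of the stretch and H4-H1 ahead beyond the saddle, and neither leads by enough on every measure for a firm call. As to the number of stages, the forecast that the path would run in two stages does not hold: along the path the bonds change in one stage.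

The next question is where the saddle stands and how high it is. On its location, the transition state lies at 43% of the stretch of the path in which the bonds change. On its character, the blind forecast that the transition state would be late holds: judged by how far the bond changes have come, the transition state is late. For the height the calculation gives a 68.4 kcal/mol barrier in electronic energy above the minimum at the reactant end of the path at B3LYP-D3(BJ)/def2-SVP in the gas phase. With the second functional on the same geometry it gives a 72.0 kcal/mol barrier in electronic energy above the minimum at the reactant end of the path at ωB97M-V/def2-TZVP//B3LYP-D3(BJ)/def2-SVP in the gas phase. On the height, the blind forecast of 80.0 kcal/mol for the barrier in electronic energy above the minimum at the reactant end of the path at B3LYP-D3(BJ)/def2-SVP in the gas phase came out 11.6 kcal/mol too high.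

Beyond the saddle, the thing to look at is what still links the carbonyl fragment to C6 and what still links the hydrogen pair to its two former carbons: at 75% of the stretch of the path in which the bonds change the electronic energy at B3LYP-D3(BJ)/def2-SVP in the gas phase is 60.2 kcal/mol above the minimum at the reactant end of the path, with H4-H1 at 0.76 Å (bond order 0.91), C4-H4 at 2.06 Å (0.06), C1-H1 at 2.20 Å (0.04), C4-C6 at 2.16 Å (0.22).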